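`F[C:7]1=[CH:9][C@H:3]2O[C@@H:5]1[CH:6]=[CH:8]2>>F[C:7]#[CH:9].o1[cH:3][cH:8][cH:6][cH:5]1`

`FC(F)(F)[C:7]1=[CH:9][C@H:3]2O[C@@H:5]1[CH:6]=[CH:8]2>>FC(F)(F)[C:7]#[CH:9].o1[cH:3][cH:8][cH:6][cH:5]1`

One class holds both reactions shown: taken from left to right as drawn, either one is a retro-Diels-Alder loss of an alkyne from a 7-oxanorbornadiene to a furan.

Same in both: one oxygen-bridged bicycle on the left-hand side and two molecules on the right-hand side, an alkyne and furan, with furan the product the two reactions share. In the fluoro member, the left-hand bicycle and the right-hand alkyne each carry a fluorine atom. In the trifluoromethyl member, each carries a trifluoromethyl group in that position.

Bond changes, once for both members. Two bonds break: C3-C9 and C5-C7. C7 and C9 end up in the alkyne, while C3, C8, C6, C5 and the oxygen make up the five-membered furan ring. The right-hand side has no sigma bond between atoms that were unconnected on the left. What it has are changed bond orders: C7-C9 rises to a triple bond, C3-C8 rises to a double bond, C6-C5 rises to a double bond, and C8-C6 drops to a single bond.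

The one group that changes sits directly on C7 on both sides. On the left, C7 is an end of C5-C7, which breaks, and it is bonded to C9. On the right, C7 is an end of the triple bond to C9.

The same structures, those optimised in the gas phase, are used in both media; the four reaction energies are electronic energies, computed at B3LYP-D3(BJ)/def2-SVP; both reaction energies are defined alike: the difference between the separate, relaxed molecules of the two sides, with the left-hand side subtracted; lower means further towards the negative; at 1.0 kcal/mol or less apart, two reaction energies are too close to call.

Taken in the gas phase, the reaction energy is 23.4 kcal/mol in the fluoro member's case and 19.2 kcal/mol in the trifluoromethyl member's; the difference comes to 4.2 kcal/mol, and the lower value belongs to the trifluoromethyl member.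

For the reaction energy in a conductor-like polarizable continuum model of toluene the calculation returns 23.7 kcal/mol for the fluoro member and 19.2 kcal/mol for the trifluoromethyl member, so that the trifluoromethyl member lies 4.5 kcal/mol lower.

Subtracting the fluoro member's reaction energy from the trifluoromethyl member's gives the energy of a formal exchange: the trifluoromethyl member's reaction forwards, the fluoro member's backwards.

As the medium changes, the fluoro member's reaction energy shifts by +0.3 kcal/mol, the trifluoromethyl member's by 0.0 kcal/mol; the difference between the two changes by 0.3 kcal/mol, from -4.2 kcal/mol to -4.5 kcal/mol.

From 157 reactions of this class 202 pairs were formed and counted: a pair's difference changes by a median of 0.2 kcal/mol, against 0.6 kcal/mol for a reaction energy alone, both as sizes; in eight pairs out of ten the change is 0.4 kcal/mol or less; ranking is possible in the gas phase for 108 pairs: in the conductor-like model of toluene the ranking comes out the same in 101, opposite in none, too close to call in 7; this pair was itself counted.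

If a further pair from the class is to be judged, the difference in the gas phase is kept as the estimate in the conductor-like model of toluene, with 0.4 kcal/mol either way covering eight cases out of ten; the lower member stays the lower in 101 of 108 pairs that can be ranked; the 0.2 kcal/mol of a difference compares with 0.6 kcal/mol for a reaction energy on its own: at least double; the accuracy of the continuum model is not what these counts test.

For this pair the rule is off by 0.3 kcal/mol, a miss within the 0.4 kcal/mol that covers eight pairs in ten; the trifluoromethyl member stays the lower member, in the gas phase and in the conductor-like model of toluene.

How often such an estimate holds was counted on some computed cases of the class; for further cases it may hold less often.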